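Student: Which bonds change when this allylic cyanate becomes an isocyanate, and how high is the barrier?

Tutor: Start with what the drawing shows: `COC[C@H:9]([CH:4]=[CH2:7])[O:8][C:6]#[N:2]>>COC/[CH:9]=[CH:4]\[CH2:7][N:2]=[C:6]=[O:8]`. As drawn, from left to right, this step is a [3,3]-sigmatropic rearrangement of an allylic cyanate or thiocyanate to an isocyanate or isothiocyanate. Now look at what sits on the reacting atoms. C9 is a stereocentre in the reactant, and it bears a hydrogen, a methoxymethyl group, the vinyl group made of C4 and C7, and the oxygen O8. O8 in turn bears the cyano group, whose carbon C6 is joined to N2 by a triple bond. C4 bears one hydrogen, and C7 is the methylene end of the vinyl group. The methoxymethyl group stands on C9, and its own bonds stay as drawn on both sides of the arrow.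

Now count the changes. One bond breaks and one forms: the O8-C9 bond breaks, and the N2-C7 bond forms. Four other bonds change their order. C6-O8 rises to a double bond, and N2-C6 passes from a triple bond to a double bond. C9-C4 rises to a double bond, and C4-C7 drops to a single bond. At the saddle point the reacting atoms C9, O8, C6, N2, C7 and C4 form a ring of six atoms.

The product is `COC/[CH:9]=[CH:4]\[CH2:7][N:2]=[C:6]=[O:8]`. What is new in it is the isocyanate group on the methylene carbon C7 and the double bond between C9 and C4, drawn with the methoxymethyl group on C9 and the methylene carbon C7 on C4 cis to each other. C9 and C4 each bear one hydrogen.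

Geometries from B3LYP-D3(BJ)/def2-SVP; on them electronic energies in the gas phase, barriers from the reactant at its lowest located minimum. This step's barrier reads 18.2 kcal/mol at B3LYP/def2-SVP and 15.4 kcal/mol at B3LYP-D3(BJ)/def2-SVP, a move by -2.8 kcal/mol. Of its class 165 steps are computed alike: for them that move has a median of -1.8 kcal/mol, and eight of ten lie between -2.7 kcal/mol and -0.8 kcal/mol: this step lies under the lower end of that span. In eight of ten or more of these steps the class's median, added to the barrier at B3LYP/def2-SVP, gave the barrier at B3LYP-D3(BJ)/def2-SVP to within 1.0 kcal/mol: on a next step of the class computed alike allow for that much. For this step too the sum came within the allowance: 16.4 kcal/mol, 1.0 kcal/mol from its barrier at B3LYP-D3(BJ)/def2-SVP.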